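In `N#Cc1ccc([N+:1]#[C-:5])cc1.CS[c:4]1[n:2][n:8][c:7](SC)[n:11][n:6]1>>CS[C@@:4]12[C:5](=[N:1]c3ccc(C#N)cc3)[C@@:7](SC)([N:8]=[N:2]1)[N:11]=[N:6]2`, N1 carries a benzene ring with a cyano group opposite to it, and the isocyanide carbon C5 sits on N1 with no other group. The tetrazine is a six-membered ring of C4, N2, N8, C7, N11 and N6. A methylthio group sits on C4 and another on C7, and each of these two carbons has two ring nitrogens as neighbours. As drawn, from left to right, this step is a [4+1] cycloaddition of an isocyanide to a 1,2,4,5-tetrazine. Two bonds form, C5-C4 and C5-C7, and C5 then bridges the ring. In the product as drawn, N8-N2 and N6-N11 are double bonds, and N1 stays on C5 through a double bond.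

The saddle point and the minima on both sides were optimised at B3LYP-D3(BJ)/def2-SVP in the gas phase, and every other level here is a single point on those geometries. How high is the barrier to this bridged product, and how far does the number differ from level to level? Unless something else is named, an energy here is an electronic energy at B3LYP-D3(BJ)/def2-SVP in the gas phase and a barrier is counted from the separated molecules. For the saddle point the calculation finds a barrier of 16.0 kcal/mol above the separated molecules, in electronic energy at B3LYP-D3(BJ)/def2-SVP in the gas phase. The step as a whole comes with a -0.2 kcal/mol reaction energy between the separate, relaxed molecules of the two sides, in electronic energy at B3LYP-D3(BJ)/def2-SVP in the gas phase.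

The first single point changes the basis set alone and brings in B3LYP-D3(BJ)/6-31G(d). This level yields a barrier of 14.8 kcal/mol above the separated molecules, in electronic energy at B3LYP-D3(BJ)/6-31G(d)//B3LYP-D3(BJ)/def2-SVP in the gas phase. From B3LYP-D3(BJ)/def2-SVP to B3LYP-D3(BJ)/6-31G(d)//B3LYP-D3(BJ)/def2-SVP the barrier, counted from the separated molecules, falls by 1.2 kcal/mol; both barriers are in electronic energy in the gas phase. For the two sides of the step there is a -3.5 kcal/mol reaction energy between the separate, relaxed molecules of the two sides, in electronic energy at B3LYP-D3(BJ)/6-31G(d)//B3LYP-D3(BJ)/def2-SVP in the gas phase.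

Keeping that basis set and changing the functional leads to M06-2X/6-31G(d). Here the calculation arrives at a barrier of 17.2 kcal/mol above the separated molecules, in electronic energy at M06-2X/6-31G(d)//B3LYP-D3(BJ)/def2-SVP in the gas phase. From B3LYP-D3(BJ)/def2-SVP to M06-2X/6-31G(d)//B3LYP-D3(BJ)/def2-SVP the barrier, counted from the separated molecules, rises by 1.2 kcal/mol; both barriers are in electronic energy in the gas phase. The step then carries a -2.8 kcal/mol reaction energy between the separate, relaxed molecules of the two sides, in electronic energy at M06-2X/6-31G(d)//B3LYP-D3(BJ)/def2-SVP in the gas phase.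

Two levels remain, both with the basis set of the optimisation. The first is PBE0-D3(BJ)/def2-SVP, with a barrier of 10.4 kcal/mol above the separated molecules, in electronic energy at PBE0-D3(BJ)/def2-SVP//B3LYP-D3(BJ)/def2-SVP in the gas phase. From B3LYP-D3(BJ)/def2-SVP to PBE0-D3(BJ)/def2-SVP//B3LYP-D3(BJ)/def2-SVP the barrier, counted from the separated molecules, falls by 5.6 kcal/mol; both barriers are in electronic energy in the gas phase. Beside it stands a -9.5 kcal/mol reaction energy between the separate, relaxed molecules of the two sides, in electronic energy at PBE0-D3(BJ)/def2-SVP//B3LYP-D3(BJ)/def2-SVP in the gas phase.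

The second is ωB97X-D/def2-SVP, and its reaction energy is a -3.4 kcal/mol reaction energy between the separate, relaxed molecules of the two sides, in electronic energy at ωB97X-D/def2-SVP//B3LYP-D3(BJ)/def2-SVP in the gas phase. For the saddle point this single point yields a barrier of 18.1 kcal/mol above the separated molecules, in electronic energy at ωB97X-D/def2-SVP//B3LYP-D3(BJ)/def2-SVP in the gas phase. From B3LYP-D3(BJ)/def2-SVP to ωB97X-D/def2-SVP//B3LYP-D3(BJ)/def2-SVP the barrier, counted from the separated molecules, rises by 2.1 kcal/mol; both barriers are in electronic energy in the gas phase.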